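`C[C@H:9]1[CH:3]=[C:5](C2CC2)[CH2:8][N:2]=[N:6]1`

A methyl group sits on C9 and a cyclopropyl group on C5 in this step: `C[C@H:9]1[CH:3]=[C:5](C2CC2)[CH2:8][N:2]=[N:6]1>>C/[CH:9]=[CH:3]/[C:5](C1CC1)=[CH2:8].[N:2]#[N:6]`. On the left is a six-membered ring. C9 is bonded to N6 and C8 to N2, and C8 is a plain methylene end. N2 and N6 share a double bond, and C3 and C5 share the ring's carbon-carbon double bond. Reading across to the right, C9-N6 and C8-N2 break. C9-C3 and C5-C8 rise to double bonds, C3-C5 drops to a single bond, and N2-N6 ends as the triple bond of dinitrogen.

The step drawn here, read from left to right, is a retro-Diels-Alder loss of dinitrogen from a 3,6-dihydropyridazine to a diene.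

A chemist with only the drawing has something to go on. The forecaster reasoned that the two carbon-nitrogen bonds would break in concert from a ring already set up for it. The forecaster expected the methyl group to weaken C9-N6 and the cyclopropyl group to ease the transition state, so the barrier should sit below that of the unsubstituted parent ring. The forecaster reasoned that the new nitrogen-nitrogen triple bond and the conjugated diene should outweigh the two lost carbon-nitrogen bonds and the nitrogen-nitrogen double bond. It expected a strongly downhill step.

So how high is the climb? For the numbers that come next, the level is ωB97M-V/def2-TZVP//B3LYP-D3(BJ)/def2-SVP in the gas phase and the energies are given in electronic energy, unless something else is named; a barrier is counted from the reactant at its lowest located minimum.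

The calculation gives a 13.1 kcal/mol barrier in electronic energy above the reactant at its lowest located minimum at ωB97M-V/def2-TZVP//B3LYP-D3(BJ)/def2-SVP in the gas phase. The blind forecast of 31.0 kcal/mol for the barrier in electronic energy above the reactant at its lowest located minimum at ωB97M-V/def2-TZVP//B3LYP-D3(BJ)/def2-SVP in the gas phase was 17.9 kcal/mol too high.

The same saddle point can be quoted in several ways. The next figure for it is an 11.2 kcal/mol barrier in electronic energy with zero-point energy above the reactant at its lowest located minimum at ωB97M-V/def2-TZVP//B3LYP-D3(BJ)/def2-SVP in the gas phase.

The enthalpy of activation is the heat content of the saddle point minus that of the starting molecule, with vibrations and thermal motion included. For this ring that means an 11.5 kcal/mol barrier in enthalpy above the reactant at its lowest located minimum at ωB97M-V/def2-TZVP//B3LYP-D3(BJ)/def2-SVP in the gas phase.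

After that comes a 10.9 kcal/mol barrier in free energy (harmonic, 1 atm) above the reactant at its lowest located minimum at ωB97M-V/def2-TZVP//B3LYP-D3(BJ)/def2-SVP in the gas phase. Handling the softest vibrations another way brings an 11.0 kcal/mol barrier in free energy (low modes after Grimme, 1 atm) above the reactant at its lowest located minimum at ωB97M-V/def2-TZVP//B3LYP-D3(BJ)/def2-SVP in the gas phase. Changing the standard state leaves two figures, a 10.9 kcal/mol barrier in free energy (harmonic, 1 M) above the reactant at its lowest located minimum at ωB97M-V/def2-TZVP//B3LYP-D3(BJ)/def2-SVP in the gas phase and an 11.0 kcal/mol barrier in free energy (low modes after Grimme, 1 M) above the reactant at its lowest located minimum at ωB97M-V/def2-TZVP//B3LYP-D3(BJ)/def2-SVP in the gas phase.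

Where does the count start? All the barriers so far start from the reactant at its lowest located minimum. The minimum at the reactant end of the path is a starting point of its own. The step then shows a 13.1 kcal/mol barrier in electronic energy above the minimum at the reactant end of the path at ωB97M-V/def2-TZVP//B3LYP-D3(BJ)/def2-SVP in the gas phase.

Past the saddle point the ring has gone, leaving the diene `C=C(/C=C/C)C1CC1` and dinitrogen `N#N`. The whole step comes to a -34.7 kcal/mol reaction energy in electronic energy between the minima at the two ends of the path at ωB97M-V/def2-TZVP//B3LYP-D3(BJ)/def2-SVP in the gas phase. The companion figure for those two ends is a -30.7 kcal/mol reaction energy in electronic energy between the minima at the two ends of the path at B3LYP-D3(BJ)/def2-SVP in the gas phase. The third figure is a -35.5 kcal/mol reaction energy in electronic energy between the separate, relaxed molecules of the two sides at ωB97M-V/def2-TZVP//B3LYP-D3(BJ)/def2-SVP in the gas phase. The blind forecast of -46.0 kcal/mol for the reaction energy in electronic energy between the separate, relaxed molecules of the two sides at ωB97M-V/def2-TZVP//B3LYP-D3(BJ)/def2-SVP in the gas phase was 10.5 kcal/mol too low.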